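Start from what is drawn: `C[CH:10]=[CH2:6].C1CCC([C:9](=[O:4])[O:8][OH:7])C1>>C[C@@H:10]1[CH2:6][O:7]1.C1CCC([C:9]([OH:4])=[O:8])C1`. The forecaster thought at once of the weak oxygen-oxygen bond, which should give way to two new carbon-oxygen bonds. It reasoned that an acid should be regenerated in the same event and that the step should release a great deal of energy. The forecaster pictured O7 as an electrophilic oxygen that would attack the pi bond of the alkene. It reasoned that the methyl group on C10 should help by donating electron density. The forecaster judged that the cyclopentyl group on C9 should have only a minor effect on the barrier. Because the energy release should be large and the oxygen-oxygen bond weak, the transition state was expected to come early. The forecaster pictured the forming carbon-oxygen bonds as still long at that point, and it pictured H7 as still mostly attached to O7 with a partial contact to O4. The forecaster concluded with one figure for the barrier above the complex, and it guessed one length for C6-O7 and one for H7-O4.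

Each of these claims needs a number, and a careful reader will want to settle what is being discussed before accepting any of them. The step drawn here, read from left to right, is an epoxidation of an alkene by a peracid (the Prilezhaev reaction). Partner A is `[CH2:6]=[CH:10]C`, which bears C6 and C10, and partner B is `[O:4]=[C:9]([O:8][OH:7])C1CCCC1`, which bears O4, H7, O7, O8 and C9. In the drawing, C6-O7, C10-O7 and H7-O4 form, while O7-H7 and O7-O8 break.

What has to be known to begin with is the geometry of the saddle point. How close has O7 come to the terminal carbon? The optimised structure has a C6-O7 distance of 2.06 Å at the transition state. The forecast of 2.05 Å for C6-O7 turned out 0.01 Å too short, which counts as a hit. Does the other carbon stand any differently? C6-O7 at the transition state, 2.06 Å, and C10-O7, 2.06 Å, are about the same.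

And where is the migrating hydrogen? The saddle point has an H7-O4 distance of 1.59 Å at the transition state. The forecast of 1.45 Å for H7-O4 turned out 0.14 Å too short. The bond that this hydrogen is leaving needs its own check: the calculation has an O7-H7 distance of 1.02 Å, and the starting value is an O7-H7 distance of 0.99 Å at the reactant end of the path. For the oxygen-oxygen link, the computed structure has an O7-O8 distance of 1.85 Å at the transition state, and the starting value is an O7-O8 distance of 1.43 Å at the reactant end of the path.

Distances alone do not tell us where each bond stands between its two ends, so a common measure is needed. The charges are IAO charges and the bond orders are of Wiberg's kind, in the IAO basis, at B3LYP-D3(BJ)/def2-SVP. On that footing, what does each bond show? C6-O7 has covered 36% of the way to its product bond order at the transition state, and C10-O7 has covered 33% of the way to its product bond order. For the two bonds to H7, H7-O4 has covered 17% of the way to its product bond order, and O7-H7 has covered 12% of the way to its product bond order. O7-O8 has covered 48% of the way to its product bond order. On average the several forming and breaking bonds stand at 29% of their change in bond order. The blind forecast that the transition state would be early holds: the saddle point is early.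

Has charge passed between the two molecules by this point? Partner A has given up 0.33 e of charge at the transition state, and partner B has taken up 0.33 e of charge at the transition state. Where on partner B can it be traced? The reactant end has O8 with a charge of -0.16 e at the reactant end of the path, and the saddle point has O8 with a charge of -0.35 e at the transition state.

Energies come next, and they need a convention: unless something else is named, barriers are counted from the complex of the two partners and given in electronic energy, in the gas phase, at ωB97M-V/def2-TZVP//B3LYP-D3(BJ)/def2-SVP. How much energy lies between the two ends of the path? The calculation arrives at a -53.3 kcal/mol reaction energy in electronic energy between the minima at the two ends of the path at ωB97M-V/def2-TZVP//B3LYP-D3(BJ)/def2-SVP in the gas phase.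

What does it cost to bend each molecule into its saddle-point shape? The electronic distortion energy of partner B at B3LYP-D3(BJ)/def2-SVP in the gas phase, 27.9 kcal/mol, is larger than that of partner A, 1.2 kcal/mol. What do the two distorted molecules get back from their contact? Against that cost stands an electronic interaction energy of -16.0 kcal/mol between the two distorted partners at the transition state at B3LYP-D3(BJ)/def2-SVP in the gas phase.

Does a surrounding medium matter? At B3LYP-D3(BJ)/def2-SVP, in electronic energy, a conductor-like polarizable continuum model of acetonitrile in place of the gas phase lowers the barrier, counted from the separated molecules, by 2.5 kcal/mol. For the other solvent, at B3LYP-D3(BJ)/def2-SVP, in electronic energy, a conductor-like polarizable continuum model of toluene in place of the gas phase lowers the barrier, counted from the separated molecules, by 1.2 kcal/mol.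

The remaining question is the height of the barrier itself, and a sceptic will ask it of more than one functional. On the geometries optimised at B3LYP-D3(BJ)/def2-SVP, the saddle point's and those of the minima on both sides, the barrier in electronic energy above the complex of the two partners in the gas phase comes to 19.5 kcal/mol at B3LYP-D3(BJ)/def2-SVP, 17.6 kcal/mol at B3LYP-D3(BJ)/6-31G(d), 32.2 kcal/mol at M06-2X/6-31G(d), 28.4 kcal/mol at ωB97X-D/def2-SVP and 28.6 kcal/mol at ωB97M-V/def2-TZVP. The blind forecast of 16.0 kcal/mol for the barrier in electronic energy above the complex of the two partners at ωB97M-V/def2-TZVP//B3LYP-D3(BJ)/def2-SVP in the gas phase turned out 12.6 kcal/mol too low.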